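The structures as drawn are `c12OC[C@]([CH:8]=[O:9])(c2ccc(O)c1)c1c(cc(O)c(OC)c1)OC.[C:3](=O)([OH:11])[C@H]1[N:1](CCC1)/[CH:4]=[CH:7]\C>>c1cc2c(cc1O)OC[C@@]2([C@@H:8]([OH:9])[C@H:7](/[CH:4]=[N+:1]1/[C@@H](CCC1)[C:3]([O-:11])=O)C)c1cc(c(O)cc1OC)OC`. In the substrate, the aldehyde carbon C8 stands on a quaternary ring carbon that also bears an aryl ring with two methoxy groups. In the propanal proline enamine, C7 carries a methyl group and is double-bonded to C4, and C4 stands on the ring nitrogen N1. The carboxylic acid group, with C3, O11 and H11, sits on the ring carbon next to N1. Between the two sides C8-C7 forms, O9-H11 forms and H11-O11 breaks. C4-C7 becomes single, C8-O9 becomes single, and N1-C4 becomes a double bond. The product is drawn with a positive nitrogen and a carboxylate. What happens here is an addition of a proline enamine to an aldehyde.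

The forecaster reasoned that acid activation of the carbonyl and proton transfer would occur together. That should ease the climb from the contact of the two partners. It reasoned that attraction between the aromatic substrate and the pyrrolidine ring should offset much of that climb. The forecaster judged that the quaternary carbon beside C8 would cost some of that attraction. The enamine was thought to lie slightly high in energy, with its methyl group and nitrogen on the same side. The forecaster concluded that the net barrier would be positive. For the energy of the whole step, the forecaster reasoned that trading two pi bonds for a carbon-carbon sigma bond should pay. It thought charge separation costly, but it expected the carboxylate beside the iminium nitrogen to offset part of that cost. The forecaster concluded that the step would be downhill on balance.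

How high is the saddle point? Gas-phase electronic energy is meant, counted from the separate molecules, save where noted. A neural network potential named OrbMol v2 supplied energies and coordinates. The calculation assigns the step a barrier of 8.9 kcal/mol above the separated molecules, in electronic energy. The blind guess of 5.0 kcal/mol for the barrier in electronic energy above the isolated molecules lay 3.9 kcal/mol too low. The barrier is that of one starting conformer.

The next matter is the kind of energy. In the treatment of low modes after Grimme, each vibration's entropy lies between that of a harmonic oscillator and that of a free rotor, the softer the vibration the closer to the rotor, while zero-point energy and enthalpy stay harmonic. The barrier measured from the separate molecules goes up by 17.7 kcal/mol as free energy (low modes after Grimme, at 298 K and 1 atm) replaces electronic energy. The step then stands at a barrier of 26.6 kcal/mol above the separated molecules, in free energy.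

The other zero for two partners is the pair bound to each other. The same saddle point also carries a barrier of 22.8 kcal/mol above the partners' complex, in electronic energy. The electronic barrier is 13.9 kcal/mol higher from the partners' complex than from the isolated molecules. Free energy gives a barrier of 24.7 kcal/mol above the two partners' complex, in free energy.

What remains is where the step leads. The step has a 7.0 kcal/mol reaction energy from the first minimum to the last (a count that starts at the reactant complex), in electronic energy. It also has a -6.9 kcal/mol reaction energy between the isolated, relaxed molecules of the two sides, in electronic energy. The blind guess of -10.0 kcal/mol for the reaction energy in electronic energy between the separate, relaxed molecules of the two sides ended up 3.1 kcal/mol too low. The potential stands in for ωB97M-V in def2-TZVPD. One shift fitted to DFT on similar steps lowered the energy of the saddle point by three tenths of a kcal/mol.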